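Read as drawn, the two reactants are `C=C` and `O=CNO`. In the labelled form `C=[CH2:6]`, C6 is one carbon of the double bond and carries the hydrogen H6. In `O=[CH:7][NH:8]O`, C7 is a formyl carbon, doubly bonded to oxygen and singly bonded to the nitrogen N8, and N8 in turn bears a hydroxyl group and a hydrogen of its own. The products are `C=[CH:6][CH:7]=O` and `NO`: the formyl group ends on the vinyl carbon, and the nitrogen fragment leaves with H6.

Four bonds change in this single step. C7-C6 forms and N8-H6 forms; C6-H6 breaks and N8-C7 breaks. At the saddle point the reacting atoms C6, H6, N8 and C7 form a ring of four atoms. The saddle point and the minima on both sides were optimised at B3LYP-D3(BJ)/def2-SVP in the gas phase; every other level treated below is a single point on those geometries.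

How high is the barrier for such an exchange, and how does the number differ when these geometries are evaluated at another level? A convention is needed before any energy is quoted: barriers are counted from the separated molecules; unless something else is named they are given in electronic energy, in the gas phase, at B3LYP-D3(BJ)/def2-SVP.

The shifts come before the barriers themselves. With the same basis set, set against B3LYP-D3(BJ)/def2-SVP, B3LYP/def2-SVP//B3LYP-D3(BJ)/def2-SVP raises the barrier, counted from the separated molecules, by 3.8 kcal/mol, both in electronic energy in the gas phase. Turning to the next level, set against B3LYP-D3(BJ)/def2-SVP, M06-2X/def2-TZVP//B3LYP-D3(BJ)/def2-SVP raises the barrier, counted from the separated molecules, by 4.2 kcal/mol, both in electronic energy in the gas phase. For the remaining level, set against B3LYP-D3(BJ)/def2-SVP, ωB97M-V/def2-TZVP//B3LYP-D3(BJ)/def2-SVP raises the barrier, counted from the separated molecules, by 4.7 kcal/mol, both in electronic energy in the gas phase.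

What these comparisons show is confined to this saddle point and these four levels; which of the numbers stands closest to the truth is left open. As for the barriers, on the geometries optimised at B3LYP-D3(BJ)/def2-SVP, the saddle point's and those of the minima on both sides, the barrier in electronic energy above the separated molecules in the gas phase comes to 64.3 kcal/mol at B3LYP-D3(BJ)/def2-SVP, 68.2 kcal/mol at B3LYP/def2-SVP, 68.6 kcal/mol at M06-2X/def2-TZVP and 69.0 kcal/mol at ωB97M-V/def2-TZVP.

What does the step cost or return between its two sides? The geometry's own level yields a reaction energy of 10.7 kcal/mol in electronic energy between the separate, relaxed molecules of the two sides at B3LYP-D3(BJ)/def2-SVP in the gas phase. The single point with the same basis set has a reaction energy of 10.9 kcal/mol in electronic energy between the separate, relaxed molecules of the two sides at B3LYP/def2-SVP//B3LYP-D3(BJ)/def2-SVP in the gas phase. Next stands a reaction energy of 8.7 kcal/mol in electronic energy between the separate, relaxed molecules of the two sides at M06-2X/def2-TZVP//B3LYP-D3(BJ)/def2-SVP in the gas phase. The series closes with a reaction energy of 8.1 kcal/mol in electronic energy between the separate, relaxed molecules of the two sides at ωB97M-V/def2-TZVP//B3LYP-D3(BJ)/def2-SVP in the gas phase.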